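The reaction as drawn is `CC(=O)/[CH:9]=[N+:8](\C)[CH2-:7].FC(F)(F)[C:2]#[CH:3]>>CC(=O)[C@@H:9]1[N:8](C)[CH2:7][CH:3]=[C:2]1C(F)(F)F`. In the azomethine ylide `CC(=O)/[CH:9]=[N+:8](\C)[CH2-:7]`, N8 carries a methyl group and stands between two carbons. C7 is a methylene end, and C9 bears a hydrogen and an acetyl group. This ylide is the same in both members. The alkyne partner has a hydrogen on C3 and the varied group on C2: a trifluoromethyl group in `[CH:3]#[C:2]C(F)(F)F` and an ethyl group in `[CH:3]#[C:2]CC`. Two bonds form, C9-C2 and C7-C3. The one change in the structure therefore sits directly on an atom that gains a bond.

What should this change do? The forecaster reasoned that the ylide would attack as a nucleophile through C7. It reasoned that the electron deficiency of the alkyne should set the rate. The ethyl group was thought to be a weak donor that would leave the alkyne a poor partner. The forecaster expected the trifluoromethyl group to lower the empty orbital of the alkyne and to make C3 electron-poor. The forecaster concluded that the trifluoromethyl member would have the lower barrier, and it put a figure on the gap.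

The setting, unless another is named: electronic energy, ωB97M-V/def2-TZVP//B3LYP-D3(BJ)/def2-SVP, the gas phase; a barrier is measured from the separated molecules. The blind forecast that the trifluoromethyl member would have the lower barrier holds: the barrier in electronic energy above the separated molecules at ωB97M-V/def2-TZVP//B3LYP-D3(BJ)/def2-SVP in the gas phase for the trifluoromethyl member, -0.8 kcal/mol, is lower than that for the ethyl member, 5.4 kcal/mol. As for the size of the gap, the blind forecast of 4.0 kcal/mol for the gap by which the trifluoromethyl member would lie below the other, both barriers taken in electronic energy above the separated molecules at ωB97M-V/def2-TZVP//B3LYP-D3(BJ)/def2-SVP in the gas phase, came out 2.2 kcal/mol too small. With the ethyl group on C2 in place of the trifluoromethyl group, the barrier in electronic energy above the separated molecules at ωB97M-V/def2-TZVP//B3LYP-D3(BJ)/def2-SVP in the gas phase of the ethyl member lies 6.2 kcal/mol above that of the trifluoromethyl member.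

What do the two transition states look like? For both of them, the bond orders are of Wiberg's kind, in the IAO basis and the charges are IAO charges, at B3LYP-D3(BJ)/def2-SVP. How far have the forming bonds come at this point? The transition state is early in both members, and the mean share of their change in bond order that the two forming bonds have made at the transition state of the ethyl member, 24%, is larger than that at the transition state of the trifluoromethyl member, 17%.

How evenly do C9-C2 and C7-C3 share that change? The synchronicity at the transition state of the trifluoromethyl member, 0.86, is larger than that at the transition state of the ethyl member, 0.80.

Where does the charge sit on the reacting carbons? On C2, the atom that carries the changed group, the charge on C2 at the transition state of the ethyl member, -0.04 e, is more positive than that at the transition state of the trifluoromethyl member, -0.13 e. At C9, the atom that bonds to C2, the charge on C9 at the transition state of the trifluoromethyl member, -0.19 e, and that at the transition state of the ethyl member, -0.19 e, are about the same. At the methylene end of the ylide, the charge on C7 at the transition state of the trifluoromethyl member, -0.23 e, is more negative than that at the transition state of the ethyl member, -0.20 e.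

Where does each member end? The trifluoromethyl member closes its ring in `CC(=O)[C@H]1C(C(F)(F)F)=CCN1C`, and the ethyl member closes its ring in `CCC1=CCN(C)[C@H]1C(C)=O`. The reaction energy in electronic energy between the separate, relaxed molecules of the two sides at ωB97M-V/def2-TZVP//B3LYP-D3(BJ)/def2-SVP in the gas phase for the trifluoromethyl member, -81.9 kcal/mol, is lower than that for the ethyl member, -75.4 kcal/mol.

The barriers can also be read at the level of the geometries. The barrier in electronic energy above the separated molecules at B3LYP-D3(BJ)/def2-SVP in the gas phase for the trifluoromethyl member, -4.5 kcal/mol, is lower than that for the ethyl member, 2.1 kcal/mol.

One reacting carbon remains, the alkyne terminus that bonds to the methylene end. There, the charge on C3 at the transition state of the ethyl member, -0.27 e, is more negative than that at the transition state of the trifluoromethyl member, -0.19 e.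

Which charge on C3 goes with the lower barrier in this pair?

In this pair the lower barrier in electronic energy above the separated molecules at ωB97M-V/def2-TZVP//B3LYP-D3(BJ)/def2-SVP in the gas phase goes with the less negative charge on C3 at the transition state.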